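`FC(F)(F)[C:9]([CH:4]=[CH2:5])=[O:2].CCO[CH:7]=[CH2:3]>>CCO[C@H:7]1[CH2:5][CH:4]=[C:9](C(F)(F)F)[O:2][CH2:3]1`

`[CH2:5]=[CH:4][CH:9]=[O:2].CCO[CH:7]=[CH2:3]>>CCO[C@H:7]1[CH2:5][CH:4]=[CH:9][O:2][CH2:3]1`

The two reactions shown share their class: either one, taken from left to right as drawn, is a hetero-Diels-Alder reaction of a heterodiene with an alkene.

A single change separates the two structures: where the trifluoroacetyl member has a trifluoromethyl group on C9, the formyl member has a hydrogen atom. On the left-hand side of each reaction stand two molecules. One is the heterodiene, the chain O2, C9, C4, C5, with double bonds C9-O2 and C5-C4. The other is the alkene, with its double bond C7-C3 and an ethoxy group on C7. On the right-hand side of each stands one molecule, a ring of six atoms that runs C7, C5, C4, C9, O2, C3. This ring has two bonds that the left-hand side lacks: C5-C7 and O2-C3. C5-C4, C9-O2 and C7-C3 each drop to a single bond, and C4-C9 rises to a double bond. On the left-hand side the changed group stands on C9, an atom of the double bond C9-O2; on the right-hand side it stands on the same atom, now the ring carbon between O2 and C4. C9 is an end of neither new bond, and it is next to O2, an end of O2-C3.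

Right-hand side less left-hand side, taken between the separate, relaxed molecules of the two sides: that is either member's reaction energy; the four numbers rest on the structures optimised at B3LYP-D3(BJ)/def2-SVP; the four reaction energies are electronic energies, computed for the gas phase; lower means more negative or less positive, and a lower member is named only where the two differ by more than 1.0 kcal/mol. At M06-2X/def2-TZVP, -31.2 kcal/mol is computed as the reaction energy of the trifluoroacetyl member, -27.6 kcal/mol as that of the formyl member; the two differ by 3.6 kcal/mol, with the trifluoroacetyl member the lower. The trifluoroacetyl member has a reaction energy of -30.1 kcal/mol at ωB97M-V/def2-TZVP, the formyl member one of -26.6 kcal/mol; the two differ by 3.5 kcal/mol, with the trifluoroacetyl member the lower. The formyl member's reaction energy less the trifluoroacetyl member's equals the energy of an exchange on paper, in which the formyl member's reaction runs forwards and the trifluoroacetyl member's backwards. Between M06-2X/def2-TZVP and ωB97M-V/def2-TZVP the shifts in reaction energy are +1.1 kcal/mol for the trifluoroacetyl member, +1.0 kcal/mol for the formyl member; that takes the difference from +3.6 kcal/mol to +3.5 kcal/mol: a change of 0.1 kcal/mol. For this class the count runs over 112 pairs, which draw on 141 reactions: the median sizes are 0.5 kcal/mol for the shift of a reaction energy and 0.3 kcal/mol for the change of a difference; in eight pairs out of ten the change stays at 0.5 kcal/mol or less; of 85 pairs with a lower member at M06-2X/def2-TZVP, that member is still the lower at ωB97M-V/def2-TZVP in 80, the other one in none, and the call is too close in 5; the pairs counted for the class include this pair. On a further pair from this class, take the difference at ωB97M-V/def2-TZVP to be its value at M06-2X/def2-TZVP: within 0.5 kcal/mol of that value eight times out of ten; the lower member stays the lower in 80 of 85 pairs that can be ranked; a difference changes by 0.3 kcal/mol in the median, a reaction energy on its own shifts by 0.5 kcal/mol: more, though not twice as much; the 0.5 kcal/mol reflects how the differences scatter, not how accurate either level is. In this pair the difference changes by 0.1 kcal/mol, within the rule's 0.5 kcal/mol; the trifluoroacetyl member stays the lower member, at M06-2X/def2-TZVP and at ωB97M-V/def2-TZVP.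

How often such an estimate holds was counted on some computed cases of the class; for further cases it may hold less often.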